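`F/C=[C:1](\[NH+:3]1CCCC1)[O-:2].[OH2:9]`

When one relay molecule carries a proton from N3 to O2, where do the two moving protons stand at the saddle point? The step as drawn is `F/C=[C:1](\[NH+:3]1CCCC1)[O-:2].[OH2:9]>>F/C=[C:1](\[N:3]1CCCC1)[OH:2].[OH2:9]`. As drawn, from left to right, this step is a proton transfer step of an addition of a nitrogen nucleophile to a heterocumulene (the proton moves in the zwitterion over one relay molecule). Partner A is `[O-:2]/[C:1](=C/F)[NH+:3]1CCCC1`, which bears C1, O2, N3 and H3, and partner B is `[OH2:9]`, which bears H9 and O9.

In partner A, C1 carries O2 with a negative formal charge and N3 with a positive one, and N3 still holds H3. The other end of the double bond on C1 bears a fluorine atom. A saturated ring of five members also belongs to partner A. Two bonds must form, H3-O9 and O2-H9, and two must break, H3-N3 and O9-H9. O9 therefore gives H9 to O2 and takes H3 from N3. Does O9 let go of H9 while it takes up H3, or does one transfer wait for the other?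

The optimised saddle point has 1.38 Å for H3-O9 and 1.10 Å for O2-H9 and 1.16 Å for H3-N3 and 1.37 Å for O9-H9 at the transition state. The path starts from H3-N3 at 1.04 Å at the reactant end of the path and O9-H9 at 1.00 Å. It ends with H3-O9 at 0.97 Å at the product end of the path and O2-H9 at 0.99 Å. How do these lengths translate into progress along each bond? The charges are IAO charges and the bond orders are of Wiberg's kind, in the IAO basis, at B3LYP-D3(BJ)/ma-def2-SVP (with p functions on hydrogen). For the bonds around H9, O2-H9 stands at 69% of its change in bond order at the transition state, and O9-H9 stands at 66% of its change in bond order. For the bonds around H3, H3-O9 stands at 31% of its change in bond order, and H3-N3 stands at 28% of its change in bond order. Across the two transfers, at the transition state, O9-H9 is further along than H3-N3, and at the transition state, H3-O9 is less advanced than O2-H9. On average the four forming and breaking bonds stand at 49% of their change in bond order at the transition state, and this is a central transition state.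

Which partner gives up charge in this motion? Partner A has given up 0.16 e of charge at the transition state, and partner B has taken up 0.16 e of charge at the transition state. At the oxygen of partner A, the calculation places -0.65 e on O2 at the reactant end of the path and -0.56 e on O2 at the transition state. The oxygen of partner B shows -0.76 e on O9 at the reactant end of the path and -0.84 e on O9 at the transition state.

The energies come next. What follows is electronic energy at ωB97M-V/def2-TZVP on geometries from B3LYP-D3(BJ)/ma-def2-SVP (with p functions on hydrogen) in a conductor-like polarizable continuum model of water, with each barrier counted from the separated molecules, wherever nothing else is named; the geometries were optimised in that medium too. What does it cost to bend each partner into its shape at the saddle point? In the calculation, the electronic distortion energy of partner A at B3LYP-D3(BJ)/ma-def2-SVP (with p functions on hydrogen) in a conductor-like polarizable continuum model of water, 13.2 kcal/mol, is smaller than that of partner B, 44.2 kcal/mol. Opposite these costs stands an electronic interaction energy of -53.9 kcal/mol between the two distorted partners at the transition state at B3LYP-D3(BJ)/ma-def2-SVP (with p functions on hydrogen) in a conductor-like polarizable continuum model of water. How high is the pass itself? The calculation gives a barrier of 4.7 kcal/mol at ωB97M-V/def2-TZVP//B3LYP-D3(BJ)/ma-def2-SVP (with p functions on hydrogen) in a conductor-like polarizable continuum model of water, in electronic energy, above the separated molecules. And where does the step end? It closes with a reaction energy of -2.7 kcal/mol at ωB97M-V/def2-TZVP//B3LYP-D3(BJ)/ma-def2-SVP (with p functions on hydrogen) in a conductor-like polarizable continuum model of water, in electronic energy, between the separate, relaxed molecules of the two sides.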